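`COc1cc2c(cc1OC)C[C:3](=[O:6])CC2.[FeH2:4]<-1<-2(<-[P](C(C)C)(C(C)C)CC[NH:7]2CC[P:8]1(C(C)C)C(C)C)<-[C-]#[O+]`

The organic partner is a ketone: C3 carries O6 and belongs to a six-membered ring fused to a benzene ring with two methoxy groups, and in the drawing it stands as a separate molecule from the iron complex, with no bond to Fe4. The step reads as follows. `COc1cc2c(cc1OC)C[C:3](=[O:6])CC2.[FeH2:4]<-1<-2(<-[P](C(C)C)(C(C)C)CC[NH:7]2CC[P:8]1(C(C)C)C(C)C)<-[C-]#[O+]>>COc1cc2c(cc1OC)C[C@@H:3]([O-:6])CC2.[FeH+:4]<-1<-2(<-[C-]#[O+])<-[P:8](C(C)C)(C(C)C)CC[NH:7]1CC[P]2(C(C)C)C(C)C`. The two drawn molecules make up a single complex at the start. OrbMol v2 (a neural network potential) provided both energies and geometries. In the starting complex Fe4 bears carbon monoxide and an amine pincer with two diisopropylphosphino arms; the metal also carries the hydrogens H4a and H4b, and the pincer nitrogen N7 carries H7. Arrows in the drawing mark ligands that give both electrons of the bond. The step is a hydride transfer from iron to a carbonyl carbon, which gives an ion pair. Which of the two hydrogens on Fe4 moves to the ketone? As the drawing has it, C3-H4a forms while Fe4-H4a breaks. In the end form O6 carries a negative charge, Fe4 carries a positive charge, and C3 has four single bonds; H4b stays on Fe4, and the carbon monoxide and the pincer stay there too. Does H4a lose all contact with the metal? It is not drawn, but at the end H4a is still held by Fe4 as well. What holds O6 once it bears its charge? The step ends at an ion pair, in which O6 is held by H7 on N7. Which spin state do the electrons take? All three points were calculated with paired spins, as a singlet. The shape comes next. No bond lengths are given for the start and the end, as too few were checked. The first pair of distances belongs to H4a. C3-H4a reads 1.65 Å at the top, and Fe4-H4a is 1.64 Å at the top. The next pair belongs to H7. O6···H7 is 1.84 Å at the top, and N7-H7 reads 1.03 Å at the top. The remaining distances belong to the carbonyl and the iron core. At the top O6-C3 comes to 1.25 Å. Fe4-H4b reads 1.54 Å at the top, and Fe4-N7 is 2.07 Å at the top. Fe4-P8 measures 2.21 Å at the top. The energies follow. OrbMol v2 aims to copy ωB97M-V/def2-TZVPD, and a small network trained at this level on like steps corrected its electronic energies. Electronic energies include no zero-point energy, while a hydrogen moves in this step. The zero is the starting form, with gas-phase electronic energy. The step climbs over a 9.9 kcal/mol barrier. A single arrangement and conformer of the partners was followed, and a lower one is not ruled out. The second minimum sits 5.5 kcal/mol above the first, which leaves 4.4 kcal/mol for the reverse step. Just this step of the cycle was computed.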